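Which groups sit on or next to the reacting atoms in `C[N+:7](=[CH2:8])[N-:9]C(=O)c1ccccc1.FC(F)(F)[C:6]#[CH:1]>>C[N:7]1[CH2:8][C:6](C(F)(F)F)=[CH:1][N:9]1C(=O)c1ccccc1`? In the first reactant, `C[N+:7](=[CH2:8])[N-:9]C(=O)c1ccccc1`, C8 is a methylene end with two hydrogens, doubly bonded to N7. N7 carries a methyl group and the formal positive charge. It is also bonded to N9, which carries the formal negative charge and a benzoyl group, attached through the carbonyl carbon with its phenyl ring beyond. In the second reactant, `FC(F)(F)[C:6]#[CH:1]`, C6 and C1 are the two carbons of a terminal triple bond: C6 bears a trifluoromethyl group and C1 bears one hydrogen.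

The step drawn here, read from left to right, is a 1,3-dipolar cycloaddition of an azomethine imine to an alkyne.

Which bonds change, and between which atoms? Two bonds form. C8-C6 joins the methylene end of the dipole to the alkyne carbon that bears the trifluoromethyl group. N9-C1 joins the nitrogen that bears the benzoyl group to the alkyne carbon that bears the hydrogen. C8-N7 drops to a single bond. C6-C1, drawn as a triple bond in the reactant, is drawn as a double bond in the product.

What is new in the product? `C[N:7]1[CH2:8][C:6](C(F)(F)F)=[CH:1][N:9]1C(=O)c1ccccc1` is neutral, with both formal charges gone, and holds a new five-membered ring of N7, C8, C6, C1 and N9. Its two adjacent ring nitrogens are each bonded to three atoms.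

Counted from the separated molecules: electronic energies, gas phase, geometries from B3LYP-D3(BJ)/def2-SVP throughout. This step's barrier reads 2.0 kcal/mol at B3LYP-D3(BJ)/def2-SVP and 6.5 kcal/mol at ωB97M-V/def2-TZVP, a move by +4.5 kcal/mol. Computed alike, 392 steps of its class show a median move of +5.2 kcal/mol; eight of ten moves range from +4.0 kcal/mol to +6.7 kcal/mol: this step lies inside that span. The class's median added to the barrier at B3LYP-D3(BJ)/def2-SVP estimates the barrier at ωB97M-V/def2-TZVP for a next step computed alike, 1.5 kcal/mol being the allowance: no fewer than eight of ten counted steps lay within the allowance. Taken as it is, this step's barrier at B3LYP-D3(BJ)/def2-SVP misses the one at ωB97M-V/def2-TZVP by 4.5 kcal/mol; the sum with the median, 7.2 kcal/mol, is 0.7 kcal/mol off, within the allowance. This step is one of the 392 steps counted.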